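As drawn, the reactant `C1[C@H]2[NH:9][C@H:5]2[C@H:4]1[OH:2]` is a four-membered carbon ring fused to a three-membered ring that holds the nitrogen N9. The hydroxyl group, O2 with its hydrogen H2, sits on C4. C4 is bonded to C5, and C5 is one of the two carbons that the rings share and is itself bonded to N9. The product `C([C@H]1[NH2+:9][CH-:5]1)[CH:4]=[O:2]` keeps the three-membered ring. In it the nitrogen carries a formal positive charge and two hydrogens, C5 carries a formal negative charge, and C4 has become the carbon of an aldehyde group at the end of a short chain. Four changes connect the two structures. N9-H2 forms, O2-H2 breaks, C4-C5 breaks, and O2-C4 rises to a double bond. The reacting atoms O2, H2, N9, C5 and C4 make up a ring of five atoms at the transition state.

A forecaster who saw only these structures reasoned as follows. It reasoned that a product with separated charges and a carbanion supported only by the neighbouring positive nitrogen should lie high above the reactant. The transition state was therefore expected to be late. On the sequence, the forecaster reasoned that negative charge building on O2 would push electrons toward the new carbonyl group and weaken the carbon-carbon bond. It therefore expected O2-H2 to change before C4-C5, with the cleavage going on past the transition state. The forecaster concluded that the path would run in two stages through one barrier. It also guessed a height for the barrier, weighing the opening of the four-membered ring against the unsupported carbanion.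

Two conventions are needed to follow the path. On the energies: unless something else is named, an energy here is an electronic energy at B3LYP-D3(BJ)/def2-SVP in the gas phase, and a barrier is counted from the minimum at the reactant end of the path. On the bonds: by bond order is meant the Wiberg bond order in the IAO basis.

What is there to look at on the reactant side of the path? The hydrogen H2 and its two partners, and the length of the carbon-carbon bond. The calculation finds that 26% into the stretch of the path in which the bonds change, the electronic energy at B3LYP-D3(BJ)/def2-SVP in the gas phase stands at 13.5 kcal/mol above the minimum at the reactant end of the path; N9-H2 is 1.64 Å long (bond order 0.17), C4-C5 is 1.75 Å long (0.87), O2-H2 is 0.99 Å long (0.71).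

The next place to inspect is the top of the profile, with the same three bonds in view. According to the calculation, 60% into that stretch the energy stands at 34.7 kcal/mol; N9-H2 is 1.09 Å long (bond order 0.71), C4-C5 is 2.05 Å long (0.51), O2-H2 is 1.59 Å long (0.18). This point is the transition state, and on its position the blind forecast that the transition state would be late holds: judged by how far the bond changes have come, the transition state is late.

How do the two bonds to H2 behave relative to each other? The calculation finds that along the path N9-H2 and O2-H2 change together. The relation between the proton transfer and the carbon-carbon cleavage is a separate question, and there the blind forecast that O2-H2 would change before C4-C5 along the path has the numbers at the transition state leaning in its favour: they put O2-H2 ahead, though not by enough on every measure for a firm call, and the lengths at the earlier point lean the other way. As for the shape of the path, the forecast that the path would run in two stages does not hold: the path runs in one stage.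

There remains the height of the climb. The calculation gives a barrier of 34.7 kcal/mol in electronic energy above the minimum at the reactant end of the path at B3LYP-D3(BJ)/def2-SVP in the gas phase. A single-point energy on the same geometries gives a barrier of 38.8 kcal/mol in electronic energy above the minimum at the reactant end of the path at ωB97M-V/def2-TZVP//B3LYP-D3(BJ)/def2-SVP in the gas phase. On this height, the blind forecast of 42.0 kcal/mol for the barrier in electronic energy above the minimum at the reactant end of the path at B3LYP-D3(BJ)/def2-SVP in the gas phase came out 7.3 kcal/mol too high.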